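`CO/[C:1]([CH:2]=[CH2:6])=[CH:5]/[CH:11]=[CH:9]\[CH3:3]`

A methoxy group sits on C1, an inner carbon of an unbranched chain of seven carbons that runs C3, C9, C11, C5, C1, C2, C6. The neighbours of C1, namely C2 and C5, each carry one hydrogen. At one end of the chain, C3 is a methyl carbon bearing H3; at the other, C6 is a methylene end. That is the reactant `[CH2:6]=[CH:2]/[C:1](=[CH:5]\[CH:11]=[CH:9]/[CH3:3])OC`, and the product is `C=C/C=C\C(=C/C)OC`.

What has to change? Set the two drawings side by side. H3-C6 forms and H3-C3 breaks. C3-C9, C11-C5 and C1-C2 each rise to a double bond, while C9-C11, C5-C1 and C2-C6 each drop to a single bond. The methoxy group stays on C1. The drawings carry no energy, so two questions stay open. How high is the barrier to this hydrogen shift? And how far does that number depend on the level that reports it?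

A sceptic first asks where the structures come from. The saddle point and the minima on both sides were optimised at B3LYP-D3(BJ)/def2-SVP, and every other level here is a single point on those structures. The level is B3LYP-D3(BJ)/def2-SVP in the gas phase and the energies are given in electronic energy, unless something else is named; a barrier is counted from the reactant at its lowest located minimum.

What does a change of basis set alone do? Here, going from B3LYP-D3(BJ)/def2-SVP to B3LYP-D3(BJ)/6-31G(d)//B3LYP-D3(BJ)/def2-SVP, in electronic energy in the gas phase, moves the barrier, counted from the reactant at its lowest located minimum, by 0.5 kcal/mol, which counts as about the same. Staying with that basis set, going from B3LYP-D3(BJ)/def2-SVP to B3LYP/6-31G(d)//B3LYP-D3(BJ)/def2-SVP, in electronic energy in the gas phase, raises the barrier, counted from the reactant at its lowest located minimum, by 2.9 kcal/mol. Now another functional, on the basis set of the geometry: going from B3LYP-D3(BJ)/def2-SVP to ωB97X-D/def2-SVP//B3LYP-D3(BJ)/def2-SVP, in electronic energy in the gas phase, raises the barrier, counted from the reactant at its lowest located minimum, by 2.2 kcal/mol. Keeping that functional and changing the basis set, going from B3LYP-D3(BJ)/def2-SVP to ωB97X-D/6-311+G(d,p)//B3LYP-D3(BJ)/def2-SVP, in electronic energy in the gas phase, raises the barrier, counted from the reactant at its lowest located minimum, by 3.3 kcal/mol.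

Shifts leave open what the barriers themselves are, so each has to be read in its own right. The hydrogen shift faces a 25.4 kcal/mol barrier in electronic energy above the reactant at its lowest located minimum at B3LYP-D3(BJ)/def2-SVP in the gas phase. The first single point brings a 25.8 kcal/mol barrier in electronic energy above the reactant at its lowest located minimum at B3LYP-D3(BJ)/6-31G(d)//B3LYP-D3(BJ)/def2-SVP in the gas phase. Next stands a 28.2 kcal/mol barrier in electronic energy above the reactant at its lowest located minimum at B3LYP/6-31G(d)//B3LYP-D3(BJ)/def2-SVP in the gas phase. The other functional then brings a 27.5 kcal/mol barrier in electronic energy above the reactant at its lowest located minimum at ωB97X-D/def2-SVP//B3LYP-D3(BJ)/def2-SVP in the gas phase. The last single point carries a 28.7 kcal/mol barrier in electronic energy above the reactant at its lowest located minimum at ωB97X-D/6-311+G(d,p)//B3LYP-D3(BJ)/def2-SVP in the gas phase.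

One more thing has to be known: how do the two sides of the step stand to each other? For the reactant and the product, the calculation finds a reaction energy in electronic energy between the separate, relaxed molecules of the two sides at B3LYP-D3(BJ)/def2-SVP in the gas phase that comes to 2.1 kcal/mol. Beside it stands a reaction energy in electronic energy between the separate, relaxed molecules of the two sides at B3LYP-D3(BJ)/6-31G(d)//B3LYP-D3(BJ)/def2-SVP in the gas phase that comes to 1.9 kcal/mol. Next comes a reaction energy in electronic energy between the separate, relaxed molecules of the two sides at B3LYP/6-31G(d)//B3LYP-D3(BJ)/def2-SVP in the gas phase that comes to 1.9 kcal/mol. The other functional gives a reaction energy in electronic energy between the separate, relaxed molecules of the two sides at ωB97X-D/def2-SVP//B3LYP-D3(BJ)/def2-SVP in the gas phase that comes to 2.3 kcal/mol. The last single point brings a reaction energy in electronic energy between the separate, relaxed molecules of the two sides at ωB97X-D/6-311+G(d,p)//B3LYP-D3(BJ)/def2-SVP in the gas phase that comes to 2.3 kcal/mol.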